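`F[C:7]([CH2:1][O:2][CH:6]=[CH2:4])=[CH2:3]>>F[C:7](=[CH2:1])[CH2:3][CH2:4][CH:6]=[O:2]`

`C[C:7]([CH2:1][O:2][CH:6]=[CH2:4])=[CH2:3]>>C[C:7](=[CH2:1])[CH2:3][CH2:4][CH:6]=[O:2]`

The pair shown is made of two reactions of a single class: from left to right as drawn, a Claisen-type [3,3]-sigmatropic rearrangement of an allyl vinyl or allyl aryl ether, sulfide or amine each time.

One group separates the two structures: C7 bears a fluoro group in the fluoro member and a methyl group in the methyl member. On the left-hand side of each reaction stands an allyl vinyl ether, in which O2 links C1 of the allyl part to C6 of the vinyl part; C7 is double-bonded to C3, and C6 to C4. On the right-hand side stands an open-chain aldehyde, with C6 as its carbonyl carbon and C1 as the methylene end of its alkene. The right-hand side has a new bond, C4-C3, and O2-C1 is gone. C6-O2 and C1-C7 each rise to a double bond, while C4-C6 and C7-C3 each drop to a single bond. On both sides the changed group sits directly on C7, an atom whose bonds to C1 and C3 change, and next to C1 and C3, the atoms of the bonds that form and break.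

The level B3LYP-D3(BJ)/def2-SVP and the gas phase are common to the four reaction energies; the four numbers rest on the structures optimised at B3LYP-D3(BJ)/def2-SVP, on which the harmonic frequencies are computed at the same level; right-hand side less left-hand side, taken between the reactant and the product, each at its lowest located minimum: that is either member's reaction energy; a difference of 1.0 kcal/mol or less is too close to call; above that, the lower reaction energy is the more negative or less positive one; each free energy is that of ideal gases at 1 atm and 298.15 K.

In electronic energy the reaction energy of the fluoro member is -19.3 kcal/mol and that of the methyl member -16.6 kcal/mol, so that the fluoro member lies 2.7 kcal/mol lower.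

In free energy, -19.9 kcal/mol is computed as the reaction energy of the fluoro member, -17.8 kcal/mol as that of the methyl member: a difference of 2.1 kcal/mol, and the fluoro member lies lower.

Subtracting the fluoro member's reaction energy from the methyl member's gives the energy of a formal exchange: the methyl member's reaction forwards, the fluoro member's backwards.

On going from electronic energy to free energy the reaction energy of the fluoro member shifts by -0.6 kcal/mol, the one of the methyl member by -1.2 kcal/mol; the difference was +2.7 kcal/mol and becomes +2.1 kcal/mol: a change of 0.6 kcal/mol.

From 1,515 reactions of this class 1,477 pairs were formed and counted: signs aside, the median is 0.7 kcal/mol for a reaction energy's shift and 0.6 kcal/mol for a difference's change, and 1.2 kcal/mol bounds the change in eight pairs out of ten; for the 1,083 pairs that can be ranked in electronic energy, the ranking in free energy is the same in 939, reversed in none and too close to call in 144; that count includes this pair.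

If a further pair from the class is to be judged, no correction is applied: the difference in electronic energy is taken over in free energy, and eight times out of ten that misses by 1.2 kcal/mol or less; in 939 of the 1,083 ranked pairs the lower member stays the same; for a single reaction energy the median shift is 0.7 kcal/mol, above the difference's 0.6 kcal/mol yet under two times that; what is measured is the change of the kind of energy, not the error of the harmonic treatment.

For this pair the rule is off by 0.6 kcal/mol, a miss within the 1.2 kcal/mol that covers eight pairs in ten; and the fluoro member keeps the lower reaction energy from electronic energy to free energy.

How often such an estimate holds was counted on some computed cases of the class; for further cases it may hold less often.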